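The forecaster pictured a diene and a plain alkene on one chain, tied by a short ether tether. Let us put the drawing on the board: `c1cc(/[C:4](=[CH:9]\COC[CH:5]=[CH2:7])[CH:3]=[CH2:8])ccn1>>c1cc([C:4]2=[CH:3][CH2:8][CH2:7][C@H:5]3COC[C@@H:9]32)ccn1`. As drawn, from left to right, this step is an intramolecular Diels-Alder reaction.

We read the atoms off slowly. A pyridine ring hangs on C4. C4 is doubly bonded to C9 and singly bonded to C3, and C3 is doubly bonded to the methylene end C8. From C9 a chain of a methylene group, an oxygen and a second methylene group runs to C5, and C5 is doubly bonded to the terminal carbon C7. So C8, C3, C4 and C9 make up the diene, and C5 with C7 make up the dienophile. Two bonds form, C9-C5 and C8-C7. C3-C8, C9-C4 and C5-C7 each drop to a single bond, and C4-C3 rises to a double bond. The product, as drawn, has a six-membered carbocycle fused to a five-membered ring that holds the oxygen. The pyridine ring stays where it was.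

What can be said from the drawing alone? The forecaster reasoned that neither partner carried any real activation. It reasoned that the barrier should be typical of unactivated, tethered cycloadditions. It thought the tether should help relative to an intermolecular case, and it thought the closing five-membered ring and the trans arrangement should push the barrier back up. For the lengths, the forecaster argued that the short tether should pull C9 and C5 closer. It expected C9-C5 to be the shorter of the two forming bonds, and it expected C8-C7 to stay longer. Both distances should lie in the usual range for partly formed carbon-carbon bonds. The forecaster concluded that the transition state should sit centrally between reactant and product.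

Now we turn to the calculation, and we take the geometry of the trans saddle point. How close do the two new contacts get? The optimised structure has C9-C5 at 2.19 Å at the transition state. The forecast of 2.15 Å for C9-C5 came out 0.04 Å too short, which counts as a hit. The second contact comes in at C8-C7 at 2.32 Å. The forecast of 2.30 Å for C8-C7 came out 0.02 Å too short, which counts as a hit. C9-C5 at the transition state, 2.19 Å, is shorter than C8-C7, 2.32 Å. For scale, the product has C9-C5 at 1.53 Å at the product end of the path and C8-C7 at 1.54 Å.

How high is the climb? Unless something else is named, an energy here is an electronic energy at ωB97M-V/def2-TZVP on geometries from B3LYP-D3(BJ)/def2-SVP in the gas phase, and a barrier is counted from the reactant at its lowest located minimum. Two continuum media are worth a look before the height itself. Going from the gas phase to the SMD (solvation model based on density) continuum model of acetonitrile at B3LYP-D3(BJ)/def2-SVP, in electronic energy, lowers the barrier, counted from the reactant at its lowest located minimum, by 1.4 kcal/mol. Going from the gas phase to the SMD (solvation model based on density) continuum model of toluene at B3LYP-D3(BJ)/def2-SVP, in electronic energy, moves the barrier, counted from the reactant at its lowest located minimum, by 0.8 kcal/mol, which counts as about the same. Now the height, with the method varied on one set of structures. Keeping the structures of the saddle point and of the minima on both sides as B3LYP-D3(BJ)/def2-SVP gave them, the barrier in electronic energy above the reactant at its lowest located minimum in the gas phase is 21.1 kcal/mol at B3LYP-D3(BJ)/def2-SVP, 20.8 kcal/mol at B3LYP-D3(BJ)/6-31G(d), 22.9 kcal/mol at M06-2X/6-31G(d), 26.5 kcal/mol at ωB97X-D/def2-TZVP and 25.7 kcal/mol at ωB97M-V/def2-TZVP. The blind forecast of 25.0 kcal/mol for the barrier in electronic energy above the reactant at its lowest located minimum at ωB97M-V/def2-TZVP//B3LYP-D3(BJ)/def2-SVP in the gas phase came out 0.7 kcal/mol too low, which counts as a hit. Past the top of the climb, the calculation has a reaction energy in electronic energy between the separate, relaxed molecules of the two sides at ωB97M-V/def2-TZVP//B3LYP-D3(BJ)/def2-SVP in the gas phase that comes to -38.7 kcal/mol.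

How far have the bonds come at the top? Bond orders are Wiberg bond orders in the IAO basis and charges are IAO charges, at B3LYP-D3(BJ)/def2-SVP. We start with the two new bonds: the bond order of C9-C5 at the transition state, 0.34, and that of C8-C7, 0.34, are about the same. Along the diene chain the saddle point carries a bond order of 1.31 for C4-C3 at the transition state, a bond order of 1.43 for C9-C4 and a bond order of 1.56 for C3-C8. The alkene of the tether carries a bond order of 1.53 for C5-C7. We can also watch the atoms at the tethered ends, where the calculation has -0.14 e on C9 at the reactant end of the path and -0.12 e on C9 at the transition state, and on the partner atom -0.14 e on C5 at the reactant end of the path and -0.14 e on C5 at the transition state. C9-C5 has covered 35% of the way to its product bond order, and C8-C7 has covered 34% of the way to its product bond order. The two forming bonds have made 34% of their change in bond order on average. The calculation also reports a synchronicity of 0.98 at the transition state. The path has a single stage. The blind forecast that the transition state would be central does not hold: the saddle point is early.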